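Class, the forecaster's first thought would come straight from the drawing. Here is that drawing: `CN(C)C(=O)[C:11]1=[CH:10][CH2:5][CH:8]=[C:2](C)[CH2:7]1>>CN(C)C(=O)[c:11]1[cH:10][cH:5][cH:8][c:2](C)[cH:7]1.[H][H]`.

As drawn, from left to right, this step is a loss of dihydrogen from a cyclohexa-1,4-diene to an arene.

Read the ring with me. It has six carbons, and C5 and C7 are the two saturated ones. H5 sits on C5 and H7 sits on C7. The bond H5-H7 forms, and the bonds H5-C5 and C7-H7 break. The dimethylamide group stands on C11 and the methyl group on C2, and neither of these carbons gives up a hydrogen.

How would you reason from this drawing alone? The forecaster pictured a single transition state with H5 and H7 approaching each other. It reasoned that both carbon-hydrogen bonds would have to be substantially broken with the new bond still unfinished. The forecaster argued that this cost would set the barrier. The forecaster judged that the two ring substituents would leave that barrier nearly unchanged. Each carbon-hydrogen bond was expected to be clearly stretched at the saddle point. The hydrogen-hydrogen contact was expected to be already a real bond, though longer than in free dihydrogen. The forecaster inferred that the ring would stand between diene and arene at that point. The forecaster concluded that the transition state would be central.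

Now to the calculation, and to the height of the climb. Let us fix the convention: unless something else is named, barriers are counted from the reactant at its lowest located minimum and given in electronic energy, in the gas phase, at ωB97X-D/def2-SVP//B3LYP-D3(BJ)/def2-SVP.

Does the surrounding medium matter? Going from the gas phase to the SMD (solvation model based on density) continuum model of acetonitrile at B3LYP-D3(BJ)/def2-SVP, in electronic energy, moves the barrier, counted from the reactant at its lowest located minimum, by 0.0 kcal/mol: the two values count as about the same. And the other medium? Going from the gas phase to the SMD (solvation model based on density) continuum model of toluene at B3LYP-D3(BJ)/def2-SVP, in electronic energy, moves the barrier, counted from the reactant at its lowest located minimum, by 0.2 kcal/mol: the two values count as about the same.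

So how high is the climb? Level after level on the same structures (the saddle point and the minima on both sides, from B3LYP-D3(BJ)/def2-SVP), the barrier in electronic energy above the reactant at its lowest located minimum in the gas phase reads 45.7 kcal/mol at B3LYP-D3(BJ)/def2-SVP, 50.7 kcal/mol at B3LYP/6-31G(d), 48.4 kcal/mol at B3LYP-D3(BJ)/6-31G(d), 49.5 kcal/mol at ωB97M-V/def2-TZVP and 50.7 kcal/mol at ωB97X-D/def2-SVP. The blind forecast of 44.0 kcal/mol for the barrier in electronic energy above the reactant at its lowest located minimum at ωB97X-D/def2-SVP//B3LYP-D3(BJ)/def2-SVP in the gas phase came out 6.7 kcal/mol too low.

What about the two ends of the step? Between them the calculation places a 5.2 kcal/mol reaction energy in electronic energy between the separate, relaxed molecules of the two sides at ωB97X-D/def2-SVP//B3LYP-D3(BJ)/def2-SVP in the gas phase.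

Now look at the saddle point itself. Take the bond at C7: the path starts from C7-H7 at 1.11 Å at the reactant end of the path and arrives at C7-H7 at 1.49 Å at the transition state. The forecast of 1.52 Å for C7-H7 came out 0.03 Å too long, which counts as a hit.

At C5 you find H5-C5 at 1.11 Å at the reactant end of the path, and the saddle point has H5-C5 at 1.51 Å at the transition state.

And the new bond? The path ends with H5-H7 at 0.76 Å at the product end of the path, and the saddle point has H5-H7 at 1.03 Å at the transition state. The forecast of 1.05 Å for H5-H7 came out 0.02 Å too long, which counts as a hit.

Lengths are one measure, and bond orders are another. Here by bond order is meant the Wiberg bond order in the IAO basis, by charge the IAO charge, at B3LYP-D3(BJ)/def2-SVP. The optimised saddle point carries a bond order of 0.43 for H5-H7 at the transition state, a bond order of 0.45 for H5-C5 and a bond order of 0.46 for C7-H7. The bond order of H5-C5 at the transition state, 0.45, and that of C7-H7, 0.46, are about the same.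

How far has each bond come? H5-H7 has covered 44% of the way to its product bond order at the transition state. For the two departing hydrogens, H5-C5 has covered 52% of the way to its product bond order, and C7-H7 has covered 50% of the way to its product bond order. H5-C5 and C7-H7 are about equally far along at the transition state. Counting all three, the three forming and breaking bonds have made 48% of their change in bond order on average at the transition state, and the computed structure has a synchronicity of 0.95 at the transition state.

Now the charges on the departing hydrogens. The reactant end has a charge of 0.14 e on H5 at the reactant end of the path, and the saddle point has a charge of 0.03 e on H5 at the transition state. For the other hydrogen the reactant end has a charge of 0.15 e on H7 at the reactant end of the path, and the saddle point has a charge of 0.04 e on H7 at the transition state.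

And the timing? Along the path the bonds change in one stage, and along the path H5-C5 and C7-H7 change together.

As for the place of the saddle point on the path, the blind forecast that the transition state would be central holds: the saddle point is central.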